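How do the chair and boat paths of this rearrangement compare, and how high is each barrier?

Let us begin with what is drawn, `CC(=O)N(C)[C:2]([CH2:7][O:9][CH:4]=[CH2:6])=[CH2:8]`. C2 carries the nitrogen, and that nitrogen bears a methyl group and an acetyl group. C2 is also bonded to two carbons: C8, a bare methylene end joined to it by a double bond, and C7, a methylene that links it to the ether oxygen O9. On the other side of O9 stands C4, which carries one hydrogen and a double bond to C6, the second bare methylene end. So C6 and C8, the two atoms that are going to meet, carry no groups at all, and the one substituent on the reacting atoms is the nitrogen on C2.

Now follow the atoms to the product, `[CH2:7]=[C:2]([CH2:8][CH2:6][CH:4]=[O:9])N(C)C(C)=O`. The new bond C6-C8 forms and O9-C7 breaks. C4-O9 rises to a double bond, which gives the aldehyde group, and C7-C2 rises to a double bond as well. C6-C4 drops to a single bond, and C2-C8 drops to a single bond too. The whole change, atom by atom, is `CC(=O)N(C)[C:2]([CH2:7][O:9][CH:4]=[CH2:6])=[CH2:8]>>CC(=O)N(C)[C:2](=[CH2:7])[CH2:8][CH2:6][CH:4]=[O:9]`.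

At the transition state the reacting atoms C2, C7, O9, C4, C6 and C8 form a ring of six atoms. The fork here is one of shape alone: both paths make and break exactly these bonds, one through a chair and the other through a boat.

What should one expect from the structures alone? The forecaster reasoned that the nitrogen on C2 would not by itself discriminate strongly between chair and boat. The forecaster thought that the acetyl group would be too remote from the forming bond to change that. The forecaster reasoned that nothing on C6 or C8 would flip the normal order. The boat should pay an eclipsing and electrostatic penalty. The forecaster judged that the chair path would have the lower barrier and that the gap could be named as one figure in kilocalories per mole.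

Unless something else is named, an energy here is an electronic energy at ωB97M-V/def2-TZVP on geometries from B3LYP-D3(BJ)/def2-SVP in the gas phase, and a barrier is counted from the reactant at its lowest located minimum. On the order of the two barriers, the blind forecast that the chair path would have the lower barrier holds: the barrier in electronic energy above the reactant at its lowest located minimum at ωB97M-V/def2-TZVP//B3LYP-D3(BJ)/def2-SVP in the gas phase on the boat path, 38.0 kcal/mol, is higher than that on the chair path, 33.9 kcal/mol. The blind forecast of 4.0 kcal/mol for the gap by which the chair path would lie below the other, both barriers taken in electronic energy above the reactant at its lowest located minimum at ωB97M-V/def2-TZVP//B3LYP-D3(BJ)/def2-SVP in the gas phase, came out 0.1 kcal/mol too small, which counts as a hit.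

In the calculation, the barrier in electronic energy above the reactant at its lowest located minimum at ωB97M-V/def2-TZVP//B3LYP-D3(BJ)/def2-SVP in the gas phase of the boat path lies 4.1 kcal/mol above that of the chair path. Across the fork, the chair path is favoured over the boat path, of the paths computed.

Those are the heights, and the next thing to look at is the inside of each saddle point. Bond orders are Wiberg bond orders in the IAO basis, at B3LYP-D3(BJ)/def2-SVP. Two bonds are worth watching in each structure, the forming C6-C8 and the breaking O9-C7.

Take the chair path to begin with: O9-C7 stands at 51% of its change in bond order at the chair transition state. Comparing its two bonds, at the chair transition state, O9-C7 is further along than C6-C8. Now turn to the boat path, where O9-C7 stands at 56% of its change in bond order at the boat transition state. For this structure too, at the boat transition state, O9-C7 is further along than C6-C8.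

Where do the two saddle points part? One place is synchronicity: the synchronicity at the chair transition state, 0.72, is larger than that at the boat transition state, 0.65. On the remaining measures of bond change, the two paths are about the same in the mean share of their change in bond order that the two forming and breaking bonds have made and the share of its change in bond order that C6-C8 has made, all at the transition state.

What about the far end of each path? Both end in the same drawn product, with its aldehyde group at C4 and its new methylene at C7, and the reaction energy in electronic energy between the separate, relaxed molecules of the two sides at ωB97M-V/def2-TZVP//B3LYP-D3(BJ)/def2-SVP in the gas phase on the chair path, -18.6 kcal/mol, and that on the boat path, -18.6 kcal/mol, are about the same.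

One more pair of barriers is worth a look, taken with the method that supplied the geometries: the barrier in electronic energy above the reactant at its lowest located minimum at B3LYP-D3(BJ)/def2-SVP in the gas phase on the chair path, 28.8 kcal/mol, is lower than that on the boat path, 32.2 kcal/mol.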